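The molecule is drawn as `[CH3:4][c:3]1[c:5](-[c:9]2[cH:7]cn[n:2]2[CH3:1])[n:8]nc(N2CCC(CC2)NC(=O)Nc2cnccc2)c1C`. Starting at the pyridine ring, a urea linker leads to a carbon of a piperidine ring, and the nitrogen of that piperidine is bonded to a pyridazine ring. The pyridazine also bears a methyl group on the carbon next to the one holding the piperidine. Further round this ring, C5 is bonded to C9 of a pyrazole ring, and the two rings turn about C5-C9, the single bond between them. The step is a biaryl-type turn through the plane. Around C5-C9, C3 bears a methyl group, N8 is bare, N2 bears a methyl group and C7 bears a hydrogen. Going through the plane brings C3 past C7 and N8 past N2. The origin of the coordinates and energies is OrbMol v2, a neural network potential.

The forecast, made from the drawing alone, began by sorting the neighbours of the moving bond into two bulky methyl groups and two small partners, N8 with only its lone pair and C7 with only H7. It set aside the flat arrangement that pressed the methyl groups against each other as effectively closed, and turned to the flat form that paired the methyl on C3 with H7 and the methyl on N2 with the lone pair of N8. Both contacts were judged only moderately tight, as the pyrazole ring splayed its substituents outward and the hydrogens of the methyl on N2 were thought perhaps to gain slight electrostatic comfort from N8. Conjugation between the electronically different rings was taken to favour flatness somewhat, yet the contact between the methyl and H7 still seemed to cost real energy. A twisted minimum was therefore anticipated, its angle a compromise between remaining conjugation and clearance of both methyl groups. Reaching the flat form traded that clearance for some regained conjugation, which suggested a net barrier of modest height. The piperidine urea tail and the other ring methyl were considered remote, apart from a small buttressing push on the methyl of C3 by its neighbour.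

The calculation then followed the turn from the outset through the top to the finish. The potential approximates ωB97M-V/def2-TZVPD. The angle between the two ring planes moves from about 45° through 2° at the top to about 45°. The dihedral angle C3-C5-C9-N2 is 177° at the top. On the edge where C3 faces C7, the closest contact at the top is H4···H7 at 2.06 Å. On the edge where N8 faces N2, the closest contact at the top is N8···H1 at 2.56 Å. At the top C5-C9 stands at 1.48 Å; it is 1.47 Å at the outset and 1.47 Å at the finish. The angle N8-C5-C9 stays at 115° throughout. Numbers mean gas-phase electronic energy, counted from the starting minimum. The path crosses a climb of 3.5 kcal/mol to the saddle point. The path was followed from a single starting conformer. The end lies at 0.6 kcal/mol against the start, which counts as level. The passage with C3 facing N2 was not computed. Against the forecast, for the barrier the guess, 3.5 kcal/mol, equals what was computed. The guess for the twist at the start, 50°, lay about 5° too wide.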